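In `C[Se@@:3](=[O:5])[C@@:8]1(C=O)CCCCC[CH2:6]1>>C[Se:3][OH:5].O=C[C:8]1=[CH:6]CCCCC1`, the seven-membered carbon ring carries two groups on C8: an aldehyde group and the selenium atom Se3, which bears a methyl group and the doubly bonded oxygen O5. C6, a methylene carbon of the ring, stands next to C8, and H6 is one of its two hydrogens. Reading the drawing from left to right, the new bond H6-O5 forms, H6-C6 breaks and C8-Se3 breaks. C6-C8 rises to a double bond and Se3-O5 drops to a single bond. The ring survives in `O=C[C:8]1=[CH:6]CCCCC1`, which keeps the aldehyde group on C8, and the selenium leaves as `C[Se]O`. The step drawn here, read from left to right, is a selenoxide syn elimination.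

The saddle point and the minima on both sides were optimised at B3LYP-D3(BJ)/def2-SVP; every other level here is a single point on those geometries. At the saddle point the reacting atoms form a ring of five atoms. The shape is s-cis: the non-reacting carbonyl group on C8 has its oxygen on the same side of its bond to C8 as the forming double bond C6-C8. How high is the barrier of this step, and how far does that number differ from level to level? What reaction energy belongs to each level? Here the level is B3LYP-D3(BJ)/def2-SVP in the gas phase, energies are told in electronic energy and a barrier is measured from the reactant at its lowest located minimum, save where something else is named. The calculation gives a barrier of 8.5 kcal/mol above the reactant at its lowest located minimum, in electronic energy at B3LYP-D3(BJ)/def2-SVP in the gas phase. For the same saddle point there is also a barrier of 19.1 kcal/mol above the reactant at its lowest located minimum, in electronic energy at M06-2X/def2-TZVP//B3LYP-D3(BJ)/def2-SVP in the gas phase. Beside it stands a barrier of 19.1 kcal/mol above the reactant at its lowest located minimum, in electronic energy at ωB97X-D/def2-TZVP//B3LYP-D3(BJ)/def2-SVP in the gas phase.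

The two sides of the step, taken apart, have numbers of their own. The optimisation level yields a -5.0 kcal/mol reaction energy between the separate, relaxed molecules of the two sides, in electronic energy at B3LYP-D3(BJ)/def2-SVP in the gas phase. Next comes a -5.9 kcal/mol reaction energy between the separate, relaxed molecules of the two sides, in electronic energy at M06-2X/def2-TZVP//B3LYP-D3(BJ)/def2-SVP in the gas phase. The remaining single point supplies a -4.4 kcal/mol reaction energy between the separate, relaxed molecules of the two sides, in electronic energy at ωB97X-D/def2-TZVP//B3LYP-D3(BJ)/def2-SVP in the gas phase.

Each single point can now be set against the level of the geometry, in the same sequence as before. In electronic energy in the gas phase, the change from B3LYP-D3(BJ)/def2-SVP to M06-2X/def2-TZVP//B3LYP-D3(BJ)/def2-SVP raises the barrier, counted from the reactant at its lowest located minimum, by 10.6 kcal/mol. Turning to the other single point, in electronic energy in the gas phase, the change from B3LYP-D3(BJ)/def2-SVP to ωB97X-D/def2-TZVP//B3LYP-D3(BJ)/def2-SVP raises the barrier, counted from the reactant at its lowest located minimum, by 10.6 kcal/mol.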